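On first sight of `CO/[CH:5]=[CH:7]/[CH:8]=[CH:4]/C.CCOC(=O)[C:3]#[CH:1]>>CCOC(=O)[C:3]1=[CH:1][C@H:4](C)[CH:8]=[CH:7][C@@H:5]1OC`, the forecaster reasoned that the methoxy group on C5 would push electron density through the chain and make the remote terminus C4 the most nucleophilic carbon. It reasoned that the ester group on C3 would withdraw density from the alkyne and leave the terminal carbon C1 the most electrophilic. The forecaster concluded that C4 and C1 would approach first and closest and that C5 would line up with C3 to close the ring. The forecaster expected a markedly asynchronous transition state because the two termini would differ so strongly in polarity. The C4-C1 distance was expected to be typical of a developing carbon-carbon bond and a little lengthened by the methyl group on C4, and C5-C3 was expected to lag well behind. The forecaster reasoned that the strong donor-acceptor match should lower the barrier noticeably, and it thought that an alkyne would react somewhat less willingly than a comparably activated alkene. The forecaster judged that the geometry would sit closer to the reactants than to the product and that the transition state would be early.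

As drawn, from left to right, this step is a Diels-Alder reaction with an alkyne as the dienophile. Turning an acyl group about its bond to the alkyne carbon can give more than one saddle point, and only one of them is given here, so its barrier is not shown to be the lowest; in a check of twelve reactions of ester and ketone alkynes (b3lyp-d3bj with def2-svp, three starts each, one group turned) two or three were found, the next about as high as the lowest on ten. Partner A is `C/[CH:4]=[CH:8]/[CH:7]=[CH:5]/OC`, which bears C4, C5, C7 and C8, and partner B is `[CH:1]#[C:3]C(=O)OCC`, which bears C1 and C3. In the drawn product, C4-C1 and C5-C3 form, and a six-membered ring closes. C8-C7 rises to a double bond, C4-C8 drops to a single bond and C7-C5 drops to a single bond. C1 and C3 stay bonded and carry the other ring double bond. The methyl group stays on C4, the methoxy group on C5 and the ester group on C3.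

The optimised saddle point has C4-C1 measuring 2.05 Å at the transition state. The forecast of 2.18 Å for C4-C1 was 0.13 Å too long, which counts as a hit. At the ring closure on the methoxy-bearing carbon, the same structure has C5-C3 measuring 2.57 Å. The forecast of 2.68 Å for C5-C3 was 0.11 Å too long, which counts as a hit. The finished ring has C4-C1 measuring 1.50 Å at the product end of the path and C5-C3 measuring 1.51 Å.

Bond orders are Wiberg bond orders in the IAO basis and charges are IAO charges, at B3LYP-D3(BJ)/def2-SVP. The two new bonds show a bond order of 0.42 for C4-C1 at the transition state and a bond order of 0.16 for C5-C3. Around the chain of partner A, the calculation finds a bond order of 1.42 for C4-C8, a bond order of 1.36 for C8-C7 and a bond order of 1.48 for C7-C5. The triple bond of partner B shows a bond order of 2.42 for C1-C3. Along the path the bonds change in one stage, and the saddle point has a synchronicity of 0.57 at the transition state. C4-C1 has covered 41% of the way to its product bond order at the transition state, and C5-C3 has covered 16% of the way to its product bond order. On average the two forming bonds stand at 29% of their change in bond order. The blind forecast that the transition state would be early holds: the transition state is early. Between the two molecules, partner A has given up 0.21 e of charge at the transition state, and partner B has taken up 0.21 e of charge at the transition state.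

The energies come next. The setting, unless another is named: electronic energy, ωB97M-V/def2-TZVP//B3LYP-D3(BJ)/def2-SVP, the gas phase, with a barrier measured from the separated molecules. The step as drawn has a -63.7 kcal/mol reaction energy at ωB97M-V/def2-TZVP//B3LYP-D3(BJ)/def2-SVP in the gas phase, in electronic energy, between the separate, relaxed molecules of the two sides. The climb to the saddle point divides into distortion and interaction: the 16.3 kcal/mol of electronic energy to distort partner A, the 11.5 kcal/mol of electronic energy to distort partner B and the electronic interaction energy of -19.7 kcal/mol between them add up to the barrier of 8.1 kcal/mol in electronic energy above the separated molecules at B3LYP-D3(BJ)/def2-SVP in the gas phase. A continuum medium enters through two computed cases. At B3LYP-D3(BJ)/def2-SVP, in electronic energy, the SMD (solvation model based on density) continuum model of toluene in place of the gas phase moves the barrier, counted from the separated molecules, by 0.7 kcal/mol: the two values count as about the same. At B3LYP-D3(BJ)/def2-SVP, in electronic energy, the SMD (solvation model based on density) continuum model of acetonitrile in place of the gas phase moves the barrier, counted from the separated molecules, by 0.5 kcal/mol: the two values count as about the same. Across the functionals and basis sets, the barrier in electronic energy above the separated molecules in the gas phase, always with the saddle point and the minima on both sides as optimised at B3LYP-D3(BJ)/def2-SVP, comes to 8.1 kcal/mol at B3LYP-D3(BJ)/def2-SVP, 12.1 kcal/mol at B3LYP-D3(BJ)/def2-TZVP, 11.6 kcal/mol at M06-2X/6-31G(d), 15.3 kcal/mol at ωB97X-D/6-311+G(d,p) and 15.5 kcal/mol at ωB97M-V/def2-TZVP. The blind forecast of 16.0 kcal/mol for the barrier in electronic energy above the separated molecules at ωB97M-V/def2-TZVP//B3LYP-D3(BJ)/def2-SVP in the gas phase was 0.5 kcal/mol too high, which counts as a hit.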